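When one group on an otherwise unchanged skeleton is exchanged eight ways, what else moves along with the barrier? The acetoxy member lays out the reaction: `CC(=O)O[C:4](/[CH:2]=[N:5]/C)=[C:7](\C)[CH3:9]>>CC(=O)O/[C:4](=[CH:2]/[NH:5]C)[C:7](C)=[CH2:9]`. The reactant, `C/N=C/C(OC(C)=O)=C(C)C`, is an imine. N5 bears a methyl group and is double-bonded to C2, C2 is joined to C4, and C4 is double-bonded to C7, which carries two methyl groups. One of these methyl carbons is C9, and one of its hydrogens is H9.

The same change runs along this chain in every member. H9 leaves C9 and arrives on N5, at the other end of the chain: H9-N5 forms and H9-C9 breaks. In the same step the drawn double bonds shift: C2-N5 drops to a single bond, C4-C2 rises to a double bond, C7-C4 drops to a single bond, and C9-C7 rises to a double bond. The product, `[CH2:9]=[C:7](C)/[C:4](=[CH:2]\[NH:5]C)OC(C)=O`, carries the former H9 on N5 and has a methylene end at C9.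

What differs sits on C4, the middle atom of the chain, with C2 on one side and C7 on the other. The group there is bonded to neither N5 nor C9, and the reaction as drawn changes nothing within it. In the reactant its carbon is double-bonded to C7; in the product that carbon is double-bonded to C2.

The eight groups sort by the atom that they bond to C4. In the acetoxy and methoxycarbonyloxy members it is an oxygen, itself joined to a carbonyl carbon. In the nitro member, `C/N=C/C(=C(C)C)[N+](=O)[O-]`, it is a nitrogen with a formal positive charge, and in the trimethylsilyl member it is silicon. The four remaining members put a carbon there: a carbon with two methyl groups in the isopropyl member, a methylene carbon bearing a cyano group in the cyanomethyl member, a carbon with three fluorines in the trifluoromethyl member, and a carbon triple-bonded to nitrogen in the cyano member. Do members that share an attached atom share a barrier, and does the transition state itself vary with the group?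

The transition state comes first, and a measure of bond change is needed for it: by bond order is meant the Wiberg bond order in the IAO basis, at B3LYP-D3(BJ)/def2-SVP. Where along the transfer does the saddle point stand? The transition state is central in all eight members. How far each of the two bonds has come can be read for a group bonded through nitrogen and for one bonded through carbon. H9-N5 has covered 47% of the way to its product bond order at the transition state of the nitro member, and H9-C9 has covered 52% of the way to its product bond order. At the transition state of the nitro member, H9-C9 and H9-N5 are about equally far along, and that saddle point has a synchronicity of 0.96 at the transition state of the nitro member. For the carbon-bonded case, H9-N5 has covered 50% of the way to its product bond order at the transition state of the cyanomethyl member, and H9-C9 has covered 54% of the way to its product bond order. The optimised saddle points give one length to set beside these: an H9-N5 distance of 1.35 Å at the transition state of the nitro member, and an H9-N5 distance of 1.31 Å at the transition state of the isopropyl member.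

Now the energies. Barriers are counted from the reactant at its lowest located minimum; unless something else is named they are given in electronic energy, in the gas phase, at ωB97M-V/def2-TZVP//B3LYP-D3(BJ)/def2-SVP. The energy of the whole step, product against reactant, is the quantity to set out ahead of the barriers: in rising order of the reaction energy in electronic energy between the separate, relaxed molecules of the two sides at ωB97M-V/def2-TZVP//B3LYP-D3(BJ)/def2-SVP in the gas phase: the nitro member, -3.3 kcal/mol; the trifluoromethyl member, -1.6 kcal/mol, and the trimethylsilyl member, -1.1 kcal/mol, about the same; the cyano member, 0.9 kcal/mol; the isopropyl member, 2.8 kcal/mol; the acetoxy member, 5.3 kcal/mol, and the methoxycarbonyloxy member, 5.3 kcal/mol, and the cyanomethyl member, 5.9 kcal/mol, about the same. Set against the barriers, how do these eight values behave? Across the series the barrier in electronic energy above the reactant at its lowest located minimum at ωB97M-V/def2-TZVP//B3LYP-D3(BJ)/def2-SVP in the gas phase goes up as the reaction energy in electronic energy between the separate, relaxed molecules of the two sides at ωB97M-V/def2-TZVP//B3LYP-D3(BJ)/def2-SVP in the gas phase goes up. A line through the 8 members gives the barrier in electronic energy above the reactant at its lowest located minimum at ωB97M-V/def2-TZVP//B3LYP-D3(BJ)/def2-SVP in the gas phase a slope of 0.8 kcal/mol per kcal/mol against the reaction energy in electronic energy between the separate, relaxed molecules of the two sides at ωB97M-V/def2-TZVP//B3LYP-D3(BJ)/def2-SVP in the gas phase, with r squared 0.96 and a scatter of 0.5 kcal/mol. One member can be set aside as a test of the line: a line against the reaction energy in electronic energy between the separate, relaxed molecules of the two sides at ωB97M-V/def2-TZVP//B3LYP-D3(BJ)/def2-SVP in the gas phase that was fitted without the nitro member puts the barrier in electronic energy above the reactant at its lowest located minimum at ωB97M-V/def2-TZVP//B3LYP-D3(BJ)/def2-SVP in the gas phase of that member at 24.4 kcal/mol, which came out 0.1 kcal/mol too low.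

The barriers themselves can now stand beside the reaction energies. The lowest barriers in electronic energy above the reactant at its lowest located minimum at ωB97M-V/def2-TZVP//B3LYP-D3(BJ)/def2-SVP in the gas phase in the series are about the same: 24.5 kcal/mol for the nitro member and 25.5 kcal/mol for the trifluoromethyl member. Carbon and oxygen on C4 meet in the next pair: the barrier in electronic energy above the reactant at its lowest located minimum at ωB97M-V/def2-TZVP//B3LYP-D3(BJ)/def2-SVP in the gas phase for the cyano member, 27.4 kcal/mol, is lower than that for the acetoxy member, 30.8 kcal/mol. Two groups with a saturated carbon on C4 make the following pair: the barrier in electronic energy above the reactant at its lowest located minimum at ωB97M-V/def2-TZVP//B3LYP-D3(BJ)/def2-SVP in the gas phase for the cyanomethyl member, 32.0 kcal/mol, is higher than that for the isopropyl member, 27.9 kcal/mol. For the second oxygen-bonded group the calculation has a barrier for the methoxycarbonyloxy member of 31.0 kcal/mol in electronic energy above the reactant at its lowest located minimum at ωB97M-V/def2-TZVP//B3LYP-D3(BJ)/def2-SVP in the gas phase. The silicon-bonded group comes to a barrier for the trimethylsilyl member of 26.7 kcal/mol in electronic energy above the reactant at its lowest located minimum at ωB97M-V/def2-TZVP//B3LYP-D3(BJ)/def2-SVP in the gas phase. The eight barriers cover a range of 7.5 kcal/mol between the lowest and the highest value of the barrier in electronic energy above the reactant at its lowest located minimum at ωB97M-V/def2-TZVP//B3LYP-D3(BJ)/def2-SVP in the gas phase in the series.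

Pair by pair, does the reaction energy go along with the barrier?

Among the eight members, in every pair that differs in both, the lower barrier in electronic energy above the reactant at its lowest located minimum at ωB97M-V/def2-TZVP//B3LYP-D3(BJ)/def2-SVP in the gas phase goes with the lower reaction energy between the separate, relaxed molecules of the two sides; in two further pairs the barrier differs though the reaction energy does not.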